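`Fc1c(F)c(F)c(C(c2c(F)c(F)c(F)c(F)c2F)[S@@H+:4][SiH2-:5])c(F)c1F`

The bonds to be dealt with are Si5-H4, which has to be made, and S4-H4, which has to be broken, in the reaction `Fc1c(F)c(F)c(C(c2c(F)c(F)c(F)c(F)c2F)[S@@H+:4][SiH2-:5])c(F)c1F>>Fc1c(F)c(F)c(C(c2c(F)c(F)c(F)c(F)c2F)[S:4][SiH3:5])c(F)c1F`. As drawn, from left to right, this step is a shift of a hydrogen from sulfur to silicon in the Lewis adduct of a silylene with a single thiol molecule, the second half of the insertion into the S-H bond, computed in the gas phase. The reactant `Fc1c(F)c(F)c(C([SH+:4][SiH2-:5])c2c(F)c(F)c(F)c(F)c2F)c(F)c1F` is drawn with two formal charges: S4 bears a positive one and Si5 a negative one, and a single bond joins these two atoms. The charges cancel, and the adduct as a whole is neutral. S4 has three neighbours: Si5, H4 and a saturated carbon. That carbon carries one hydrogen of its own and two pentafluorophenyl groups, each a benzene ring with five fluorine atoms on it and joined to the carbon through its sixth ring atom. Si5 has three bonds as drawn, to S4 and to two hydrogens, and its formal negative charge marks a lone pair on silicon. H4 and Si5 are both bonded to S4, so the hydrogen passes between neighbouring atoms and no third atom takes part in the bonds that change. In the product `Fc1c(F)c(F)c(C([S:4][SiH3:5])c2c(F)c(F)c(F)c(F)c2F)c(F)c1F`, the new bond is Si5-H4: Si5 now bears three hydrogens, S4 has two neighbours, Si5 and the carbon, and neither atom carries a formal charge. Geometries from B3LYP-D3(BJ)/def2-SVP; on them electronic energies in the gas phase, barriers from the reactant at its lowest located minimum. This step's barrier is 15.2 kcal/mol at B3LYP-D3(BJ)/def2-SVP and 18.3 kcal/mol at ωB97M-V/def2-TZVP: it moves by +3.1 kcal/mol. In its class the 141 steps computed alike have a median move of +3.7 kcal/mol; eight of ten moves range from +2.9 kcal/mol to +4.8 kcal/mol: this step lies inside that span. For a next step of this class computed alike, add the class's median to its barrier at B3LYP-D3(BJ)/def2-SVP and allow 1.1 kcal/mol either way for the barrier at ωB97M-V/def2-TZVP: of the steps counted, eight of ten or more bear that out. If nothing is added, this step's barrier at B3LYP-D3(BJ)/def2-SVP is 3.1 kcal/mol off the one at ωB97M-V/def2-TZVP; after the median is added the sum, 18.9 kcal/mol, stands 0.6 kcal/mol away, within the allowance. This step belongs to the 141 steps counted.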